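Study notes, for later. Start with the ring in which the bonds change, and with the reaction as drawn: `[CH2:7]=[S+:8][O-:9].C[C:2](C)=[CH:1]C=O>>C[C:2]1(C)[O:9][S:8][CH2:7][C@@H:1]1C=O`. At the saddle point the reacting atoms form a ring of five, running C7, S8, O9, C2, C1 and back to C7, and the transition state is exo, with the aldehyde's carbonyl group s-cis to the reacting C1-C2 double bond.

Now the partners, one at a time. `[CH2:7]=[S+:8][O-:9]` is a chain of three heavy atoms: the methylene carbon C7, double-bonded to S8, which carries a formal plus charge, and then O9, which carries a formal minus charge. `C[C:2](C)=[CH:1]C=O` has a double bond between C1 and C2. C2 carries two methyl groups. C1 carries one hydrogen and the aldehyde group.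

What has to happen can be read off the product, `C[C:2]1(C)[O:9][S:8][CH2:7][C@@H:1]1C=O`. It is a five-membered ring of three carbons, one sulfur and one oxygen: C2 is joined to O9, O9 to S8, S8 to C7, C7 to C1, and C1 to C2. So each end of the three-atom chain picks up a new partner: the methylene carbon goes onto the carbon with the aldehyde group, and the oxygen goes onto the carbon with the two methyl groups. Two bonds form, C7-C1 and O9-C2. C7-S8 drops to a single bond, and C1-C2 drops to a single bond. S8-O9 is drawn as a single bond on both sides. The formal charges on S8 and O9 are gone from the drawn product. The methyl groups stay on C2, the aldehyde group stays on C1 with its carbon-oxygen double bond intact, outside the ring, and C1 is drawn as a stereocentre in the product. All of this lies in one step, with one saddle point to cross.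

Energies are electronic, at B3LYP-D3(BJ)/def2-SVP; the barrier is counted from the complex of the two partners; each number in a solvent rests on single points at the gas-phase geometries and is set against the gas phase; 0.5 kcal/mol or less counts as about the same. The calculation finds a barrier of 16.6 kcal/mol in the gas phase for this step. With the conductor-like model, acetonitrile lowers the barrier by 1.1 kcal/mol; toluene lowers it by 0.6 kcal/mol. With SMD, acetonitrile lowers the barrier by 2.1 kcal/mol; toluene lowers it by 1.4 kcal/mol. Between the conductor-like model and SMD the barrier differs most for acetonitrile: by 1.0 kcal/mol, SMD's being the lower. The charges are IAO charges. The labelled atoms are C7, S8 and O9 of the three-atom chain and C1 and C2 of the other partner, and at them C7-C1 and O9-C2 form, and C7-S8 and C1-C2 drop to single bonds. Signs aside, the labelled atoms bear 0.39 e less charge at the transition state than at the reactant end of the path. In every 100 steps computed alike whose labelled atoms bear over 0.10 e less charge, signs aside, at the transition state, acetonitrile in the conductor-like model lowers the barrier in 30, raises it in 35 and leaves it about the same in 35: this step belongs to the 30 with the lower barrier; in SMD acetonitrile lowers this step's barrier.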